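`F/[CH:2]=[CH:6]/[CH:3]=[CH2:8].C1COC([CH:5]=[O:7])O1`

Let us begin with the ring of reacting atoms at the saddle point, six of them, C2, C6, C3, C8, O7 and C5, and write the step on the board to see where they come from: `F/[CH:2]=[CH:6]/[CH:3]=[CH2:8].C1COC([CH:5]=[O:7])O1>>F[C@H:2]1[CH:6]=[CH:3][CH2:8][O:7][C@@H:5]1C1OCCO1`.

On the left stands the diene `[CH2:8]=[CH:3]/[CH:6]=[CH:2]/F`, with the fluorine on C2 and a methylene end at C8. Its partner is `[O:7]=[CH:5]C1OCCO1`, whose aldehyde carbon C5 is double-bonded to O7 and carries a five-membered ring with two oxygens. Reading across the arrow, C2-C5 forms and C8-O7 forms. C2-C6 drops to a single bond, C3-C8 drops to a single bond, and C5-O7 drops to a single bond. C6-C3 rises to a double bond. The step drawn here, read from left to right, is a hetero-Diels-Alder reaction of a diene with a heterodienophile.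

We locate the saddle point and the minima on both sides at B3LYP-D3(BJ)/def2-SVP, in the gas phase. Every other level we use is a single point on those structures. That leaves us three questions. How high is the barrier at the level of the geometries? What does each single-point level give for it? And in which direction, and how far, does each of them stand from the first number?

Let us fix our convention on the board: unless something else is named, barriers are counted from the separated molecules and given in electronic energy, in the gas phase, at B3LYP-D3(BJ)/def2-SVP.

For the level we started from, the calculation gives a barrier of 13.8 kcal/mol above the separated molecules, in electronic energy at B3LYP-D3(BJ)/def2-SVP in the gas phase. Next on the board comes a barrier of 18.7 kcal/mol above the separated molecules, in electronic energy at M06-2X/6-311+G(d,p)//B3LYP-D3(BJ)/def2-SVP in the gas phase. The remaining single point brings a barrier of 16.2 kcal/mol above the separated molecules, in electronic energy at PBE0-D3(BJ)/def2-TZVP//B3LYP-D3(BJ)/def2-SVP in the gas phase.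

Now we turn to the product side of the board. The optimised structures give a reaction energy of -32.1 kcal/mol between the separate, relaxed molecules of the two sides, in electronic energy at B3LYP-D3(BJ)/def2-SVP in the gas phase. Beside it we write a reaction energy of -34.5 kcal/mol between the separate, relaxed molecules of the two sides, in electronic energy at M06-2X/6-311+G(d,p)//B3LYP-D3(BJ)/def2-SVP in the gas phase. The third entry in this column is a reaction energy of -34.0 kcal/mol between the separate, relaxed molecules of the two sides, in electronic energy at PBE0-D3(BJ)/def2-TZVP//B3LYP-D3(BJ)/def2-SVP in the gas phase.

Now we set each single-point barrier against the first one, taking the levels in the same order. Going from B3LYP-D3(BJ)/def2-SVP to M06-2X/6-311+G(d,p)//B3LYP-D3(BJ)/def2-SVP, in electronic energy in the gas phase, raises the barrier, counted from the separated molecules, by 4.9 kcal/mol. Going from B3LYP-D3(BJ)/def2-SVP to PBE0-D3(BJ)/def2-TZVP//B3LYP-D3(BJ)/def2-SVP, in electronic energy in the gas phase, raises the barrier, counted from the separated molecules, by 2.4 kcal/mol.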